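`CC[C@@:9]1(c2ccccc2OC)[CH2:6][C:1](=O)[O:5]1`

Notes to self on this lactone. C9 is a quaternary ring carbon: it bears an ethyl group and an ortho-methoxyphenyl group, and its other two bonds run to the ring oxygen O5 and the ring methylene C6. Next to C9, C6 carries two hydrogens and no other group, and O5 links C9 to C1. C1 is the carbonyl carbon, bonded to its own unlabelled oxygen, to O5 and to C6. The reactant is a four-membered lactone. Going round the ring: C9, C6, C1, O5, then back to C9. The step as drawn: `CC[C@@:9]1(c2ccccc2OC)[CH2:6][C:1](=O)[O:5]1>>CC[C:9](c1ccccc1OC)=[O:5].O=[C:1]=[CH2:6]`.

Left of the arrow stands one molecule, right of it two: the aryl ketone, which holds C9 and O5, and ketene, which holds C1 and C6. C6-C9 breaks and O5-C1 breaks, and these two are opposite sides of the ring. The other two ring bonds stay in place: C6-C1 rises to a double bond, and C9-O5 rises to a double bond, the ketone carbonyl. No bond forms between atoms that start apart. The unlabelled oxygen stays on C1 and ends as the ketene oxygen, so C1 finishes with two double bonds. The ethyl and aryl groups stay on C9. C9 is a stereocentre in the reactant, and the ketone has no stereocentre. How high is the saddle point for splitting this ring in two?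

Energies are electronic, at B3LYP-D3(BJ)/def2-SVP; the barrier is counted from the minimum at the reactant end of the path; each number in a solvent rests on single points at the gas-phase geometries and is set against the gas phase; 0.5 kcal/mol or less counts as about the same. For this ring cleavage the calculation gives a barrier of 48.5 kcal/mol in the gas phase. In the conductor-like model acetonitrile lowers the barrier by 1.8 kcal/mol and toluene lowers it by 0.8 kcal/mol. In SMD acetonitrile lowers the barrier by 1.2 kcal/mol and toluene lowers it by 0.4 kcal/mol: the second counts as about the same as in the gas phase. The two continuum models part most for acetonitrile: SMD gives a barrier 0.6 kcal/mol higher than the conductor-like model. The aryl ring and the ethyl group carry no label at either end of the step. The charges are IAO charges. The labelled atoms are the four ring atoms as drawn: C9 with its ethyl and aryl groups, the methylene C6, the carbonyl carbon C1 and the ring oxygen O5; C6-C9 and O5-C1 break, while C6-C1 and C9-O5 each rise to a double bond. At the transition state the labelled atoms bear 0.17 e more charge, signs aside, than at the reactant end of the path. In every 100 steps computed alike whose labelled atoms bear over 0.10 e more charge, signs aside, at the transition state, acetonitrile in the conductor-like model lowers the barrier in 71, raises it in 9 and leaves it about the same in 20: this step belongs to the 71 with the lower barrier; in SMD acetonitrile lowers this step's barrier. This step's gas-phase barrier is better taken from ωB97M-V/def2-TZVP, which on the same geometries gives 56.2 kcal/mol.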